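B: What does this step cost: `C[N+:10](=[CH2:7])[CH-:6][C:3](C=O)=[C:2](C)[CH3:4]>>C[N:10]([CH3:7])/[CH:6]=[C:3](/C=O)[C:2](C)=[CH2:4]`?

A: As drawn, from left to right, this step is a [1,6] shift of hydrogen from a methyl group, cis to the dipole on the far carbon of the vinyl group, to the methylene end of a vinyl azomethine ylide, giving an N-methyl-1-aminodiene.

B: Then read the drawing for me. Which bonds have to form and which have to break?

A: H4-C4 breaks and H4-C7 forms. Count the hydrogens: C4 carries three in the reactant and two in the product, while C7 carries two and then three.

B: That leaves the atoms between C4 and C7. What happens to their bonds as drawn?

A: C4-C2 rises to a double bond, and C2-C3 drops to a single bond. C3-C6 rises to a double bond, and N10-C7 drops to a single bond. The formal positive charge on N10 and the formal negative charge on C6 are both gone in the product.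

B: What sits on or next to the reacting atoms?

A: C2 carries a methyl group besides C4, C3 carries a formyl group, and N10 carries a methyl group besides C7.

B: So what are the two bonds to H4 like at the ends of the path?

A: The calculation has H4-C4 measuring 1.12 Å at the reactant end of the path and H4-C7 measuring 1.10 Å at the product end of the path.

B: And at the saddle point?

A: The optimised structure has H4-C7 at 1.57 Å and H4-C4 at 1.25 Å at the transition state. By bond order is meant the Wiberg bond order in the IAO basis, by charge the IAO charge, at B3LYP-D3(BJ)/def2-SVP.

B: Which of the two bonds has come further, then?

A: H4-C7 stands at 28% of its change in bond order at the transition state, and H4-C4 stands at 29% of its change in bond order. H4-C4 and H4-C7 are about equally far along at the transition state, with a synchronicity of 0.97 at the transition state.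

B: What about the bonds between C4 and C7?

A: The transition state has a C4-C2 bond order of 1.25 at the transition state and a C3-C6 bond order of 1.29. It also has a C2-C3 bond order of 1.38 and an N10-C7 bond order of 1.23.

B: What charge does H4 carry while it moves?

A: The calculation has a charge of 0.14 e on H4 at the reactant end of the path and a charge of 0.14 e on H4 at the transition state.

B: Where does this saddle point lie between reactant and product?

A: The transition state is early, and along the path the bonds change in one stage.

B: Now for the cost I asked about. How high is the barrier?

A: The setting, unless another is named: free energy (low modes after Grimme, 1 atm), ωB97M-V/def2-TZVP//B3LYP-D3(BJ)/def2-SVP, the gas phase, with a barrier measured from the reactant at its lowest located minimum. The step has a barrier that comes to 3.5 kcal/mol in free energy (low modes after Grimme, 1 atm) above the reactant at its lowest located minimum at ωB97M-V/def2-TZVP//B3LYP-D3(BJ)/def2-SVP in the gas phase.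

B: And where does the step end?

A: It ends with a reaction energy of -30.4 kcal/mol in free energy (low modes after Grimme, 1 atm) between the reactant and the product, each at its lowest located minimum at ωB97M-V/def2-TZVP//B3LYP-D3(BJ)/def2-SVP in the gas phase.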